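Which groups sit on or next to the reacting atoms in `COc1cccc([C:3](=[O:2])[CH:9]=[C:4]=[O:10])c1.C[C:7]#[CH:1]>>COc1cccc(-[c:3]2[o:2][cH:1][c:7](C)[c:4](=[O:10])[cH:9]2)c1`? C3 carries an aryl ring, whose methoxy group stands meta to C3, and C3 is double-bonded to O2. C9 bears one hydrogen and links C3 to C4. C4 is the ketene carbon, double-bonded to both C9 and O10. In the alkyne, C1 is the terminal carbon and bears one hydrogen, while C7 carries the methyl group.

As drawn, from left to right, this step is a [4+2] cycloaddition of an alpha-oxoketene with an alkyne to a 4H-pyran-4-one.

Which atoms of the two molecules meet? Two bonds form. O2-C1 joins the carbonyl oxygen on C3 to the terminal carbon of the alkyne. C4-C7 joins the ketene carbon to the alkyne carbon that carries the methyl group.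

What becomes of the bonds already drawn between these atoms? O2-C3 drops to a single bond. C3-C9 rises to a double bond. C9-C4 drops to a single bond. C1-C7, triple in the alkyne, is a double bond in the product.

What ring do these changes draw? O2, C1, C7, C4, C9 and C3 make up a ring of six atoms in the product, and O10 is the carbonyl oxygen of that ring, on C4.

A solvent model enters by single points alone, on the geometries optimised in the gas phase; each barrier stands above the separated molecules; the level is B3LYP-D3(BJ)/def2-SVP throughout, and the kind of energy is electronic.

For this step a barrier of 17.5 kcal/mol in the gas phase stands beside one of 19.1 kcal/mol in a conductor-like polarizable continuum model of toluene: the change of medium shifts the barrier by +1.6 kcal/mol.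

In the class as counted, 277 steps, the shift of the barrier has +1.4 kcal/mol as its median and +0.8 kcal/mol to +1.8 kcal/mol as the span of eight in ten; this step belongs to those counted and lies within that span.

Turning to a further step of this class, add 1.4 kcal/mol to its barrier in the gas phase to estimate the one in the conductor-like model of toluene; the margin on that is 0.6 kcal/mol, the span's greatest distance from the median; the margin tells how well the one medium's barrier can stand in for the other's, nothing on the continuum model's accuracy.

On the present step 17.5 kcal/mol plus 1.4 kcal/mol comes out at 18.9 kcal/mol; the barrier computed in the conductor-like model of toluene is 19.1 kcal/mol; the gap, 0.2 kcal/mol, lies inside the margin; without the 1.4 kcal/mol of the rule the gap is 1.6 kcal/mol. On the same geometries the more reliable ωB97M-V/def2-TZVP gives this step a gas-phase barrier of 25.8 kcal/mol.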